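Let us start with what you can read straight off the drawing. The reactant is `NN1CN(N)[N@@H+:6]2[CH-:3][C@H:4]12`. You see two rings that share one bond: a small ring of three atoms, N6, C3 and C4, joined onto a ring of five atoms. N6 carries a hydrogen and a formal positive charge. C3 carries one hydrogen and a formal negative charge, and its only ring neighbours are N6 and C4. C4 carries one hydrogen and is bonded to N6, to C3 and to a ring nitrogen that bears an amino group. On the other side of N6 sits a second nitrogen with an amino group, and a methylene group links these two amino-bearing nitrogens.

Now look at the product, `NN1CN(N)[NH:6][CH:3]=[CH:4]1`. What has happened? N6-C4 breaks. That is the bond shared by the two rings, so the small ring opens and one ring of six atoms remains. C4-C3 rises to a double bond, and both formal charges are gone. The whole event is `NN1CN(N)[N@@H+:6]2[CH-:3][C@H:4]12>>NN1CN(N)[NH:6][CH:3]=[CH:4]1`, and the reacting atoms at the saddle point form a ring of three atoms.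

That leaves you with questions that the drawing cannot settle. How long is N6-C4 where the change sets in? Where on the way does the transition state lie? How high is the barrier?

Two conventions, and then we walk. For the bonds, bond orders are Wiberg bond orders in the IAO basis. For the energies, energies are given in electronic energy at B3LYP-D3(BJ)/def2-SVP in the gas phase, unless something else is named, and a barrier is counted from the minimum at the reactant end of the path.

Stand at the reactant end and look at the shared bond of the two rings. The calculation gives that at 1% of the stretch of the path in which the bonds change the electronic energy at B3LYP-D3(BJ)/def2-SVP in the gas phase is 0.8 kcal/mol above the minimum at the reactant end of the path, with N6-C4 at 1.55 Å (bond order 0.79).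

Where is the top of the path? According to the calculation, the transition state comes at 40% of the stretch of the path in which the bonds change. And how does that compare with the progress of the bonds? Judged by how far the bond changes have come, the transition state is early.

Walk on past the top and look at the same bond once more. What has become of the link between nitrogen and carbon there? In the calculation, at 48% of the stretch of the path in which the bonds change the electronic energy at B3LYP-D3(BJ)/def2-SVP in the gas phase is 4.6 kcal/mol above the minimum at the reactant end of the path, with N6-C4 at 1.82 Å (bond order 0.50).

Is there a resting place anywhere on the way, a second hill to cross? The path runs in one stage.

Now the last question, the height of the hill. For the ring opening the calculation gives a barrier of 4.9 kcal/mol in electronic energy above the minimum at the reactant end of the path at B3LYP-D3(BJ)/def2-SVP in the gas phase. On the same geometries, the second method gives a barrier of 7.3 kcal/mol in electronic energy above the minimum at the reactant end of the path at ωB97M-V/def2-TZVP//B3LYP-D3(BJ)/def2-SVP in the gas phase.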